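`C[C:4](=O)[O:7]/[CH:2]=[CH:8]\[CH:9]=[N:6]\c1ccc(C(F)(F)F)cc1`

One bond has to be made, N6-C4, and one has to be broken, O7-C4, in the reaction `C[C:4](=O)[O:7]/[CH:2]=[CH:8]\[CH:9]=[N:6]\c1ccc(C(F)(F)F)cc1>>C[C:4](=O)[N:6](c1ccc(C(F)(F)F)cc1)/[CH:9]=[CH:8]\[CH:2]=[O:7]`. The step drawn here, read from left to right, is a 1,5-shift of an acyl group from oxygen to nitrogen.

The reactant is an open-chain, uncharged molecule with a chain of three carbons, C2, C8 and C9, each carrying one hydrogen. At one end of the chain, C2 bears O7, and O7 bears the acetyl group, whose carbonyl carbon is C4. C4 also carries a methyl group and a doubly bonded oxygen, and it keeps both in the product. C2 is joined to C8 by a double bond, C8 to C9 by a single bond, and C9 to N6 by a double bond, so the other end of the chain is an imine. N6 bears an aryl ring with a trifluoromethyl group in the para position. As drawn, O7 and C9 stand cis across the carbon-carbon double bond, and the aryl ring stands trans to C8 across the imine double bond.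

The chain changes as well. C9-C8 rises to a double bond and C8-C2 drops to a single bond. C2-O7 rises to a double bond and N6-C9 drops to a single bond. N6 in the product is an amide nitrogen bearing the acetyl group, the aryl ring and C9. O7 is now the oxygen of an aldehyde at C2, and N6 and C2 stand cis across the new carbon-carbon double bond.

Both barriers are electronic energies in the gas phase, counted from the reactant at its lowest located minimum, on geometries from B3LYP-D3(BJ)/def2-SVP. From B3LYP-D3(BJ)/def2-SVP to ωB97M-V/def2-TZVP this step's barrier goes from 13.5 kcal/mol to 16.5 kcal/mol: by +3.0 kcal/mol. In its class, 64 steps computed alike, the same change comes to +2.3 kcal/mol in the median and to between +1.1 kcal/mol and +3.1 kcal/mol in eight of ten: this step lies inside that span. What to allow for on a next step of this class computed alike: 1.2 kcal/mol around the barrier at B3LYP-D3(BJ)/def2-SVP with the class's median added, as in eight of ten or more of these steps. For this step too the sum came within the allowance: 15.8 kcal/mol, 0.7 kcal/mol from its barrier at ωB97M-V/def2-TZVP.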